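`COC(=O)c1c[n:9][c:3]([N:4]=[N+:6]=[N-:8])s1`

The azide group of the reactant sits on C3, which also carries the ring sulfur and the ring nitrogen N9, and a methyl ester group stands on the ring carbon at the other side of the sulfur: `COC(=O)c1c[n:9][c:3]([N:4]=[N+:6]=[N-:8])s1>>COC(=O)c1c[n:9]2[c:3](s1)[n:4][n:6][n:8]2`. As drawn, from left to right, this step is an azide-tetrazole ring closure. In `COC(=O)c1c[n:9][c:3]([N:4]=[N+:6]=[N-:8])s1` the azide chain runs from N4, joined to C3, through N6, with a formal positive charge, to the terminal N8, with a formal negative charge. N9 has two ring neighbours as drawn: C3, to which it has a double bond, and a ring carbon bearing hydrogen. One bond forms, N9-N8, between the ring nitrogen and the end of the azide chain. In the same step N9-C3 and N4-N6 drop to single bonds and C3-N4 rises to a double bond. The product `COC(=O)c1c[n:9]2[c:3](s1)[n:4][n:6][n:8]2` has a new five-membered ring of C3, N4, N6, N8 and N9, fused to the sulfur ring along N9-C3. N9 now bears three ring bonds, and N6 and N8 no longer carry formal charges. Gas phase, electronic energies, barriers from the reactant at its lowest located minimum; the geometries come from B3LYP-D3(BJ)/def2-SVP. This step's barrier reads 26.5 kcal/mol at M06-2X/def2-TZVP and 22.5 kcal/mol at ωB97M-V/def2-TZVP, a move by -4.0 kcal/mol. In its class the 430 steps computed alike have a median move of -3.4 kcal/mol; between -3.6 kcal/mol and -2.9 kcal/mol fall eight of ten moves: this step lies under the lower end of that span. For a next step computed alike, put the ωB97M-V/def2-TZVP barrier at the M06-2X/def2-TZVP barrier plus the class's median, allowance 0.5 kcal/mol: in eight of ten cases or more a counted step stayed within the allowance. Left as it stands, this step's 26.5 kcal/mol at M06-2X/def2-TZVP lies 4.0 kcal/mol from its barrier at ωB97M-V/def2-TZVP; once the median is added the distance is 0.6 kcal/mol (the sum: 23.1 kcal/mol): outside the allowance. This step is one of the 430 steps counted.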